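In the reactant `COC(OC)/[N:2]=[C:4](\C)[N:8]=[N+:9]=[N-:1]`, a dimethoxymethyl group sits on N2 and a methyl group sits on C4. N2 carries a double bond to C4, and its remaining substituent is the dimethoxymethyl group, attached through the carbon that holds both methoxy groups and one hydrogen. The methoxy groups therefore stand next to the atom bonded to N2, and neither is attached to a reacting atom. C4 bears three substituents as drawn: N2, the methyl group and N8. N8 belongs to the azide group, a chain of three nitrogen atoms, N8, N9 and N1, joined to C4 through N8. N9 carries a formal positive charge and N1 a formal negative charge, and N1 is the open end of the chain, with no substituent. Read along the backbone, the atoms run N2, C4, N8, N9, N1, so N2 and N1 are the two ends of one chain. In the reaction, the new bond N2-N1 forms and joins these ends, while N2-C4 and N8-N9 drop to single bonds and C4-N8 rises to a double bond in the same step. All three azide nitrogens stay in the molecule. The product is the tetrazole `COC(OC)[n:2]1[c:4](C)[n:8][n:9][n:1]1`, whose five-membered ring holds four nitrogen atoms and one carbon atom and whose drawing has lost both formal charges. The dimethoxymethyl group stays on N2, now a ring nitrogen bonded to N1 and C4. The methyl group stays on C4, the ring carbon between N2 and N8, so the two groups occupy neighbouring ring atoms, and N8, N9 and N1 are ring nitrogens that bear no substituent.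

A card of this reaction's class is counted over 31 reactions that we have computed ourselves, each with a path that joins its two ends; each is, as drawn, an azide-tetrazole ring closure; all of them start from an acetimidoyl azide. At ωB97M-V/def2-TZVP//B3LYP-D3(BJ)/def2-SVP in the gas phase, all energies are electronic; a barrier counts from the minimum at the reactant end of the path. On the card the middle eight tenths of the barriers run from 13.7 kcal/mol to 15.7 kcal/mol, around a median of 15.1 kcal/mol. The card's test on itself: each member is left out in turn and given the median of the others; the mean absolute error is 0.8 kcal/mol, and 97% of the estimates lie within two kcal/mol. Left out in its turn, this reaction is given 15.0 kcal/mol. The barrier from the calculation itself is 15.1 kcal/mol. That lies inside the span of the card's middle eight tenths. The estimate came out 0.1 kcal/mol too low, a miss smaller than the card's mean error of 0.8 kcal/mol. At the saddle point, for N2-N1 eight of ten of the card's reactions have 2.13 Å to 2.19 Å, the card estimates 2.16 Å, and the calculation gives 2.12 Å. The saddle point is early, judged by how far the bond changes have come.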